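How do the bonds change in `CC1(C(F)(F)F)C[C:7](=[O+:6][O-:2])C1>>CC1(C(F)(F)F)C[C:7]2(C1)[O:6][O:2]2`, and how high is the climb?

Let us start with the bonds. C7-O2 forms. C7-O6 drops to a single bond: it is drawn double on the left and single on the right. The two oxygens stay joined to each other in both drawings, and no bond breaks. The step drawn here, read from left to right, is a closure of a carbonyl oxide to a dioxirane.

Now look at what surrounds the reacting atoms. The starting material holds a four-membered carbon ring. C7 belongs to that ring and sits between two methylene groups, and the remaining ring carbon carries a methyl group and a trifluoromethyl group. O6 is drawn with a plus sign and O2 with a minus sign. The product holds a three-membered ring of one carbon and two oxygens, and the four-membered ring is still there.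

So the closing happens between C7 and O2, two atoms already linked through O6. How long is that contact at the transition state? The optimised structure has a single imaginary frequency of 457i cm-1, and its geometry shows C7-O2 measuring 1.97 Å at the transition state. The path ends with C7-O2 measuring 1.38 Å at the product end of the path.

Next, how far has each bond travelled by that point? Bond orders are Wiberg bond orders in the IAO basis and charges are IAO charges. The transition state holds C7-O2 with a bond order of 0.37 at the transition state and C7-O6 with a bond order of 1.39. C7-O2 has made 11% of its change in bond order. The saddle point is early. Do the bonds change in a single sweep along the path, or in separate stages? Along the path the bonds change in one stage.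

What about the two atoms that are joining, and the charge they carry? The path opens with C7 with a charge of 0.30 e at the reactant end of the path and O2 with a charge of -0.45 e. The saddle point then holds C7 with a charge of 0.43 e at the transition state and O2 with a charge of -0.42 e.

That leaves the energy: how high is the climb, and where does the step end? Unless the sentence names something else, read every energy as electronic energy at B3LYP-D3(BJ)/def2-SVP in the gas phase and every barrier as measured from the reactant at its lowest located minimum. The closure of the ring has a barrier that comes to 19.8 kcal/mol above the reactant at its lowest located minimum, in electronic energy at B3LYP-D3(BJ)/def2-SVP in the gas phase. The step ends with a -22.7 kcal/mol reaction energy between the reactant and the product, each at its lowest located minimum, in electronic energy at B3LYP-D3(BJ)/def2-SVP in the gas phase.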